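A: In `c1(C(N(C[CH:2]=[CH2:1])c2c(F)ccc(-c3nc4ccccc4s3)[c:9]2)=O)c(Cl)ccnc1>>s1c2ccccc2nc1-c1[c:9]2[CH2:1][CH:2]CN(C(c3cnccc3Cl)=O)c2c(cc1)F` the radical carbon C9 of the aryl ring has two ring neighbours: one bears the benzothiazole ring, the other bears the amide nitrogen.

B: And the fluorine?

A: It sits on the next ring carbon beyond the nitrogen-bearing one, two ring bonds from C9. The nitrogen also carries the chloropyridine carbonyl group and the allyl group, whose C2 is the inner alkene carbon and whose C1 is the terminal methylene.

B: What kind of step is this?

A: The drawing shows an attack of an aryl radical on an allyl group that makes a six-membered ring.

B: Which bonds change as drawn?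

A: C1-C9 forms and C1-C2 becomes a single bond. The radical carbon in the product is C2, next to the methylene on nitrogen.

B: Two questions, then. How far apart are C1 and C9 in the transition state, and how much has the alkene bond stretched there?

A: That structure shows a C1-C9 separation of 2.39 Å at the saddle and C1-C2 measuring 1.34 Å in the transition structure.

B: Set those beside the drawn extremes. What are the lengths in the reactant and the product?

A: The alkene bond of the reactant shows C1-C2 measuring 1.32 Å at the start of the path. The product ring shows C1-C2 measuring 1.49 Å at the path's product end and C1-C9 measuring 1.51 Å at the path's end.

B: How large is the barrier?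

A: For the energies, barriers start from the minimum at the start of the path, as gas-phase electronic energy. OrbMol v2 (a neural network potential) supplied both geometries and energies. This step faces a barrier that comes to 2.2 kcal/mol. The path began from one initial conformer.

B: And the energy of the product side?

A: The step comes with a -40.3 kcal/mol reaction energy between the path's two minima. The potential imitates ωB97M-V with def2-TZVPD.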